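Student: In `FC(F)(F)[C:3]#[N+:4][S-:1].C1C[C:5](=[O:7])C1>>FC(F)(F)[C:3]1=[N:4][S:1][C:5]2(CCC2)[O:7]1`, which bonds change, what sits at the reacting atoms, and how far does the barrier of this step depend on the way it is calculated?

Tutor: Two bonds have to be made, C3-O7 and S1-C5, and two bonds already present change their order, C3-N4 and O7-C5. The step drawn here, read from left to right, is a 1,3-dipolar cycloaddition of a nitrile sulfide to a carbonyl group. Take the left-hand molecule next. Its reacting atoms stand in a chain, C3, N4 and S1, with C3 tied to N4 by a triple bond. N4 carries a formal positive charge and S1 a formal negative charge. S1 is the terminal atom of that chain and is bonded to N4 alone. C3 has one other neighbour, the carbon of a trifluoromethyl group, and that group takes no part in the bond changes. The right-hand molecule is cyclobutanone, a four-membered ring of carbon atoms. C5 is the carbonyl carbon, a ring member with two methylene groups as neighbours and O7 attached by a double bond. O7 has no other neighbour. A third methylene group completes the ring. Now pair the ends. C3 and S1 are the two ends of the chain, C5 and O7 the two ends of the carbonyl group: O7 attaches to C3, and S1 attaches to C5. The product has a new five-membered ring of C3, N4, S1, C5 and O7, in which C3-N4 is a double bond and O7-C5 drops to a single bond. C3 bears the trifluoromethyl group and O7; C5 bears S1 and O7 and is the spiro carbon shared with the four-membered ring. N4 and S1 carry no formal charge.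

Electronic energies in the gas phase, barriers from the separated molecules; both levels on geometries from B3LYP-D3(BJ)/def2-SVP. 4.7 kcal/mol at B3LYP-D3(BJ)/def2-SVP, 7.8 kcal/mol at B3LYP-D3(BJ)/def2-TZVP: this step's barrier moves by +3.1 kcal/mol between the two. In its class, 35 steps computed alike, the same change comes to +3.3 kcal/mol in the median and to between +2.2 kcal/mol and +4.2 kcal/mol in eight of ten: this step lies inside that span. In eight of ten or more of these steps the class's median, added to the barrier at B3LYP-D3(BJ)/def2-SVP, gave the barrier at B3LYP-D3(BJ)/def2-TZVP to within 1.1 kcal/mol: on a next step of the class computed alike allow for that much. For this step too the sum came within the allowance: 8.0 kcal/mol, 0.2 kcal/mol from its barrier at B3LYP-D3(BJ)/def2-TZVP; with nothing added the two barriers lie 3.1 kcal/mol apart; this step is itself among the 35 steps counted.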